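In `C[Si](C)(C)C[C:5]1=[C:10](C)[C:7](=[O:9])[C:1](=[O:2])[O:3]1>>C[Si](C)(C)C[C:5]([C:10](C)=[C:7]=[O:9])=[O:3].[C-:1]#[O+:2]`, what becomes of O3-C1 and C1-C7, the two bonds that have to break?

As drawn, from left to right, this step is a loss of carbon monoxide from a furan-2,3-dione to an alpha-oxoketene.

Both bonds belong to C1, which stands between O3 and C7 in the five-membered ring of the reactant and carries O2 as a carbonyl oxygen. O3-C1 breaks and C1-C7 breaks in the same step, no bond forms, and the ring opens. C1 and O2 leave as carbon monoxide, `[C-:1]#[O+:2]`, in which C1-O2 rises to a triple bond. The other product is `C[C:10](=[C:7]=[O:9])[C:5](=[O:3])C[Si](C)(C)C`. Its oxygen O3, now bonded to C5 alone, is a ketone oxygen: O3-C5 rises to a double bond. C10-C5, the double bond of the ring, drops to a single bond, and C7-C10 rises to a double bond. C7, which held O9 as a ketone oxygen in the ring, now carries two double bonds, to C10 and to O9. C5 bears the trimethylsilylmethyl group through its methylene carbon, and C10 bears a methyl group.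

One level serves throughout, B3LYP-D3(BJ)/def2-SVP, and the energies are electronic; the geometries are those optimised in the gas phase, and a solvent model enters by single-point energies on them; each barrier stands above the reactant at its lowest located minimum. From the gas phase to a conductor-like polarizable continuum model of acetonitrile this step's barrier goes from 32.4 kcal/mol to 36.5 kcal/mol: a change of +4.1 kcal/mol. Looking at all 368 counted steps of this class, the shift of the barrier has +3.1 kcal/mol as its median and +1.8 kcal/mol to +3.7 kcal/mol as the span of eight in ten; this step is one of the counted; it lies above that span. When a further step of the class is taken up, add 3.1 kcal/mol to its barrier in the gas phase to estimate the one in the conductor-like model of acetonitrile, in most cases within 1.3 kcal/mol (so far does the span reach from its median); what the margin covers is the shift's spread among the counted steps, not a model's error. This step's barrier by the rule is 32.4 kcal/mol plus 3.1 kcal/mol, which is 35.5 kcal/mol, while the conductor-like model of acetonitrile gives 36.5 kcal/mol; the gap, 1.0 kcal/mol, lies inside the margin; had nothing been added, 4.1 kcal/mol would lie between the two; the margin goes by the span's longer side, so a step past the end that lies nearer the median may still be inside it.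

How often such an estimate holds was counted on some computed cases of the class; for further cases it may hold less often.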